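`CO[C:4]1=[CH:2][C:9](=O)[C@H:6]1C1CC1`

A: The methoxy group sits on C4, the cyclopropyl group on C6, and the carbonyl oxygen on C9. C2 carries one hydrogen. The ring of the reactant has four members. The reaction as drawn is `CO[C:4]1=[CH:2][C:9](=O)[C@H:6]1C1CC1>>CO/[C:4]([CH:2]=[C:9]=O)=[CH:6]/C1CC1`.

B: What kind of step is that?

A: As drawn, from left to right, this step is an electrocyclic ring opening of a cyclobutenone to a vinylketene.

B: Which bonds change?

A: C9-C6 breaks, C9-C2 rises to a double bond, C4-C6 rises to a double bond, and C2-C4 drops to a single bond.

B: What would one expect from the structures alone?

A: The forecaster reasoned that the methoxy group on C4 would stabilize the transition state. It thought the cyclopropyl group on C6 would act there as a small donor. Both should lower the barrier somewhat below that of an unsubstituted cyclobutenone. For the overall energy, the forecaster argued that opening the four-membered ring would release energy. It expected the new ketene to pay part of that back. Conjugation of both groups should stabilize the product further. The forecaster concluded that the opening would release energy on balance.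

B: How high is the barrier, then?

A: Energies are given in electronic energy at ωB97M-V/def2-TZVP//B3LYP-D3(BJ)/def2-SVP in the gas phase, unless something else is named, and a barrier is counted from the reactant at its lowest located minimum. The calculation gives a barrier of 31.1 kcal/mol in electronic energy above the reactant at its lowest located minimum at ωB97M-V/def2-TZVP//B3LYP-D3(BJ)/def2-SVP in the gas phase. Concerning the barrier, the blind forecast of 27.0 kcal/mol for the barrier in electronic energy above the reactant at its lowest located minimum at ωB97M-V/def2-TZVP//B3LYP-D3(BJ)/def2-SVP in the gas phase was 4.1 kcal/mol too low.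

B: Add the zero-point energy.

A: Then the step has a barrier of 29.1 kcal/mol in electronic energy with zero-point energy above the reactant at its lowest located minimum at ωB97M-V/def2-TZVP//B3LYP-D3(BJ)/def2-SVP in the gas phase.

B: And the enthalpy of activation?

A: It is the heat taken up at constant pressure on going from the reactant to the saddle point. Here the step shows a barrier of 29.3 kcal/mol in enthalpy above the reactant at its lowest located minimum at ωB97M-V/def2-TZVP//B3LYP-D3(BJ)/def2-SVP in the gas phase.

B: Now the free energy.

A: The harmonic treatment yields a barrier of 28.8 kcal/mol in free energy (harmonic, 1 atm) above the reactant at its lowest located minimum at ωB97M-V/def2-TZVP//B3LYP-D3(BJ)/def2-SVP in the gas phase. Its other standard state yields a barrier of 28.8 kcal/mol in free energy (harmonic, 1 M) above the reactant at its lowest located minimum at ωB97M-V/def2-TZVP//B3LYP-D3(BJ)/def2-SVP in the gas phase. Treating the low modes after Grimme brings a barrier of 29.0 kcal/mol in free energy (low modes after Grimme, 1 atm) above the reactant at its lowest located minimum at ωB97M-V/def2-TZVP//B3LYP-D3(BJ)/def2-SVP in the gas phase. The other standard state brings a barrier of 29.0 kcal/mol in free energy (low modes after Grimme, 1 M) above the reactant at its lowest located minimum at ωB97M-V/def2-TZVP//B3LYP-D3(BJ)/def2-SVP in the gas phase.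

B: What do other functionals give on the same geometries?

A: Keeping the structures of the saddle point and of the minima on both sides as B3LYP-D3(BJ)/def2-SVP gave them, the barrier in electronic energy above the reactant at its lowest located minimum in the gas phase is 27.8 kcal/mol at B3LYP-D3(BJ)/def2-SVP, 31.0 kcal/mol at M06-2X/6-311+G(d,p), 32.3 kcal/mol at ωB97X-D/6-311+G(d,p) and 31.1 kcal/mol at ωB97M-V/def2-TZVP.

B: And each one against the geometry's own functional?

A: Set against B3LYP-D3(BJ)/def2-SVP, M06-2X/6-311+G(d,p)//B3LYP-D3(BJ)/def2-SVP raises the barrier, counted from the reactant at its lowest located minimum, by 3.1 kcal/mol, both in electronic energy in the gas phase. Likewise, set against B3LYP-D3(BJ)/def2-SVP, ωB97X-D/6-311+G(d,p)//B3LYP-D3(BJ)/def2-SVP raises the barrier, counted from the reactant at its lowest located minimum, by 4.5 kcal/mol, both in electronic energy in the gas phase.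

B: Where does the step lead?

A: The step has a 9.0 kcal/mol reaction energy in electronic energy between the minima at the two ends of the path at ωB97M-V/def2-TZVP//B3LYP-D3(BJ)/def2-SVP in the gas phase. The path also shows a 6.7 kcal/mol reaction energy in electronic energy between the minima at the two ends of the path at B3LYP-D3(BJ)/def2-SVP in the gas phase. The molecules show a 4.4 kcal/mol reaction energy in electronic energy between the separate, relaxed molecules of the two sides at ωB97M-V/def2-TZVP//B3LYP-D3(BJ)/def2-SVP in the gas phase. The blind forecast of -6.0 kcal/mol for the reaction energy in electronic energy between the separate, relaxed molecules of the two sides at ωB97M-V/def2-TZVP//B3LYP-D3(BJ)/def2-SVP in the gas phase was 10.4 kcal/mol too low.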